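Let us begin with what sits around the reacting atoms in `c1coc([C:1]([CH:2]=[CH2:3])=[O:9])c1`. C1 carries three things: the carbonyl oxygen O9, the furan ring and the vinyl group made of C2 and C3. C3 is a bare methylene end, and O9 is bonded to C1 alone. The partner, `C1C[CH:5]=[CH:8]1`, is a four-membered ring with one double bond between C5 and C8. Each of those two carbons carries one hydrogen, and two methylene carbons complete the ring.

Now we put the two molecules side by side and write the change: `c1coc([C:1]([CH:2]=[CH2:3])=[O:9])c1.C1C[CH:5]=[CH:8]1>>c1coc([C:1]2=[CH:2][CH2:3][C@H:8]3CC[C@H:5]3[O:9]2)c1`. Two bonds form, C3-C8 and O9-C5. C1-O9 drops to a single bond, C3-C2 drops to a single bond, C8-C5 drops to a single bond, and C2-C1 rises to a double bond. The reacting atoms make a ring of six atoms: C1, C2, C3, C8, C5 and O9. The furan ring stays on C1, and the four-membered ring stays fused at C5 and C8.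

Here the fork lies in the geometry of approach alone. Both paths change this same list of bonds and lead to the same drawn product, `C1=C(c2ccco2)O[C@@H]2CC[C@@H]2C1`. One path goes by the name exo, the other by the name endo.

What should we look for between them? The forecaster reasoned that the four-membered partner would bring no strongly accepting group to the reaction. The forecaster argued that the choice would come down to repulsion against close contacts. The forecaster pictured the methylene hydrogens of that ring tucked against the conjugated system on the endo path. The forecaster thought that the exo path would lose these contacts and gain little relief in exchange. The forecaster expected that the endo transition state would lie below the exo one. The forecaster guessed a size for that gap as well.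

What follows is electronic energy at ωB97M-V/def2-TZVP on geometries from B3LYP-D3(BJ)/def2-SVP in the gas phase wherever nothing else is named, with each barrier counted from the separated molecules. On the two barriers: the blind forecast that the endo path would have the lower barrier holds: the barrier in electronic energy above the separated molecules at ωB97M-V/def2-TZVP//B3LYP-D3(BJ)/def2-SVP in the gas phase on the exo path, 20.3 kcal/mol, is higher than that on the endo path, 19.0 kcal/mol. The blind forecast of 1.5 kcal/mol for the gap by which the endo path would lie below the other, both barriers taken in electronic energy above the separated molecules at ωB97M-V/def2-TZVP//B3LYP-D3(BJ)/def2-SVP in the gas phase, came out 0.2 kcal/mol too large, which counts as a hit. In the calculation, the barrier in electronic energy above the separated molecules at ωB97M-V/def2-TZVP//B3LYP-D3(BJ)/def2-SVP in the gas phase of the endo path lies 1.3 kcal/mol below that of the exo path. The endo path is favoured over the exo path, of the paths computed.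

What about the product side? Both paths end in one drawn structure, and the reaction energy in electronic energy between the separate, relaxed molecules of the two sides at ωB97M-V/def2-TZVP//B3LYP-D3(BJ)/def2-SVP in the gas phase on the exo path, -34.6 kcal/mol, and that on the endo path, -34.7 kcal/mol, are about the same.

Now we walk each path to its saddle point, watching the two new bonds. By bond order is meant the Wiberg bond order in the IAO basis, at B3LYP-D3(BJ)/def2-SVP. The optimised exo structure has lengths of 2.07 Å for C3-C8 and 2.17 Å for O9-C5 at the exo transition state. Here C3-C8 is further along than O9-C5 at the exo transition state. The optimised endo structure has lengths of 2.02 Å for C3-C8 and 2.23 Å for O9-C5 at the endo transition state. There too, C3-C8 is further along than O9-C5 at the endo transition state. The transition state is early in both paths. The two paths are about the same in the share of its change in bond order that C3-C8 has made and the share of its change in bond order that O9-C5 has made, all at the transition state.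

Where do the two saddle points part? Take the new carbon-carbon bond: C3-C8 at the endo transition state, 2.02 Å, is shorter than that bond at the exo transition state, 2.07 Å. Then the new carbon-oxygen bond: O9-C5 at the endo transition state, 2.23 Å, is longer than that bond at the exo transition state, 2.17 Å.

Does the O9-C5 distance at the transition state go along with the barrier here?

In this pair the lower barrier in electronic energy above the separated molecules at ωB97M-V/def2-TZVP//B3LYP-D3(BJ)/def2-SVP in the gas phase goes with the longer O9-C5 distance at the transition state.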